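What barrier does this rearrangement have in two kinds of calculation on one set of geometries, and what should I allow for on the next step of its kind?

Start with the drawing, `N[C@H:1]([OH:5])/[CH:8]=[N:3]\O>>N[C@H:1]1[N:3](O)[C@@H:8]1[OH:5]`: C1 carries an amino group, the hydroxyl oxygen O5 and one hydrogen, and it is joined to C8, while C8 carries one hydrogen and stands in a double bond to N3, which carries a hydroxyl group of its own. In this step, as in every member of its class, a carbon-nitrogen bond forms, a carbon-oxygen bond forms, a carbon-oxygen bond breaks and a carbon-nitrogen double bond becomes a single bond; the members are steps that start from one molecule, all from a public data set and recomputed here. In the steps of one class the same bonds change and the same ones share an atom; the members have at most 9 non-hydrogen atoms.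

Here four atoms react: C1, O5, C8 and N3. The oxygen O5 leaves C1, so C1-O5 breaks, and C8-O5 forms on the neighbouring carbon. At C1 the new partner is the nitrogen: C1-N3 forms. C8-N3 drops to a single bond. At the saddle point these four atoms form a ring of four atoms. New in the product is a three-membered ring of C1, C8 and N3. C1 now bears N3 in place of O5, C8 bears the hydroxyl group with O5 and is a new stereocentre, and N3 is bonded to both ring carbons.

Barriers from the minimum at the reactant end of the path, in electronic energy, in the gas phase, on geometries optimised at B3LYP-D3(BJ)/def2-SVP. The barrier of this step: 61.0 kcal/mol at B3LYP-D3(BJ)/def2-SVP; 62.5 kcal/mol at ωB97M-V/def2-TZVP; the move, +1.5 kcal/mol. Among the 74 steps of its class computed alike the median move is +0.9 kcal/mol; between -3.3 kcal/mol and +3.1 kcal/mol lie eight of ten: this step lies inside that span. Here the allowance outweighs the class's median move, +0.9 kcal/mol; take the barrier at B3LYP-D3(BJ)/def2-SVP of a next step computed alike and add the median of its class; the barrier at ωB97M-V/def2-TZVP should lie within 4.2 kcal/mol of that: eight of ten or more of the counted steps lay inside. Taken as it is, this step's barrier at B3LYP-D3(BJ)/def2-SVP misses the one at ωB97M-V/def2-TZVP by 1.5 kcal/mol; the sum with the median, 61.9 kcal/mol, is 0.6 kcal/mol off, within the allowance. The 74 steps counted include this step.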